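I start with what stays the same. Both molecules, `CO[B:6](OC)[C:1](C)(C)[C:5](C#N)=[O:7]` and `CC[C:5](=[O:7])[C:1](C)(C)[B:6](OC)OC`, have a boron atom, B6, with two methoxy groups on it. B6 sits on C1. C1 carries two methyl groups and is joined to the carbonyl carbon C5, and C5 is double-bonded to O7. The drawn change is shared too: `CO[B:6](OC)[C:1](C)(C)[C:5](C#N)=[O:7]>>CO[B:6](OC)[O:7][C:5](C#N)=[C:1](C)C` for the one, `CC[C:5](=[O:7])[C:1](C)(C)[B:6](OC)OC>>CC[C:5]([O:7][B:6](OC)OC)=[C:1](C)C` for the other. I read it off bond by bond. B6-O7 forms. B6-C1 breaks. C1-C5 rises to a double bond. C5-O7 drops to a single bond. Boron has moved from carbon to oxygen, all in the same step.

Now the one difference. It is the group on C5: cyano in one member, ethyl in the other. C5 is neither end of B6-O7 nor of B6-C1. It stands next to both O7 and C1, the atoms that gain and lose a bond to boron. I have three questions, then. How high is the barrier in each member? What happens at O7, where the new bond forms? What happens at C1, where the old one breaks?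

Energies come next. Energies are given in electronic energy at ωB97M-V/def2-TZVP//B3LYP-D3(BJ)/def2-SVP in the gas phase and a barrier is counted from the reactant at its lowest located minimum, unless something else is named. In the calculation, from the ethyl member to the cyano member the barrier in electronic energy above the reactant at its lowest located minimum at ωB97M-V/def2-TZVP//B3LYP-D3(BJ)/def2-SVP in the gas phase goes up by 5.5 kcal/mol, from 25.2 kcal/mol to 30.7 kcal/mol.

That gives me the heights. I turn to the saddle points. By bond order is meant the Wiberg bond order in the IAO basis, at B3LYP-D3(BJ)/def2-SVP. Where does each one stand on the path? The transition state is central in both members.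

I take O7 now, the atom on C5 that receives boron. How long is B6-O7 in each member? Here the optimised structures tell me that B6-O7 at the transition state of the ethyl member, 1.58 Å, is shorter than that bond at the transition state of the cyano member, 1.65 Å.

Then C1, the atom that gives boron up. How long is B6-C1? The ethyl member has lengths of 1.58 Å for B6-O7 and 1.86 Å for B6-C1 at the transition state of the ethyl member. The cyano member has lengths of 1.65 Å for B6-O7 and 1.88 Å for B6-C1 at the transition state of the cyano member. I set the remaining measures side by side, and the two members are about the same in the B6-C1 distance, the mean share of their change in bond order that the two forming and breaking bonds have made and the synchronicity, all at the transition state.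

Where does each step end? On that count, the reaction energy in electronic energy between the reactant and the product, each at its lowest located minimum at ωB97M-V/def2-TZVP//B3LYP-D3(BJ)/def2-SVP in the gas phase for the ethyl member, -16.3 kcal/mol, is higher than that for the cyano member, -23.5 kcal/mol.

The calculation holds a second pair of barriers, and there the barrier in electronic energy above the reactant at its lowest located minimum at B3LYP-D3(BJ)/def2-SVP in the gas phase for the cyano member, 30.4 kcal/mol, is higher than that for the ethyl member, 26.5 kcal/mol.

Does the B6-O7 distance at the transition state go along with the barrier here?

In this pair the lower barrier in electronic energy above the reactant at its lowest located minimum at ωB97M-V/def2-TZVP//B3LYP-D3(BJ)/def2-SVP in the gas phase goes with the shorter B6-O7 distance at the transition state.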